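The question: which bonds change in `[CH:6]#[N+:7][CH2-:9].COC(=O)[CH:8]=[C:1](C)C>>COC(=O)[C@@H:8]1[CH2:9][N:7]=[CH:6][C:1]1(C)C`, what sits at the reacting atoms, and what does the barrier of this step come to?

As drawn, from left to right, this step is a 1,3-dipolar cycloaddition of a nitrile ylide to an alkene.

C6-C1 forms and C9-C8 forms, and C1-C8 drops to a single bond. Every atom of both molecules stays in the product, and no bond breaks outright.

The nitrile ylide `[CH:6]#[N+:7][CH2-:9]` is a chain of three heavy atoms: C6, N7 and C9. C6 carries one hydrogen and is joined to N7 by a triple bond. N7 bears the formal positive charge and has a single bond to C9. C9 is a methylene end and bears the formal negative charge. The ylide carries no substituent at any of these three atoms, only its three hydrogens.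

The alkene `COC(=O)[CH:8]=[C:1](C)C` has its double bond between C8 and C1, and its two ends differ. C8 bears one hydrogen and the methyl ester group, attached through the carbonyl carbon. C1 bears two methyl groups and no hydrogen. The hydrogen-bearing end of the ylide, C6, meets the dimethyl-substituted C1, and the methylene end, C9, meets the ester-bearing C8.

New in `COC(=O)[C@@H:8]1[CH2:9][N:7]=[CH:6][C:1]1(C)C` is a ring of five atoms, one of them nitrogen, and the molecule is neutral. N7 now has a double bond to C6, which keeps its hydrogen. C9 is a methylene group between N7 and C8. C1 is a quaternary carbon bearing both methyl groups, and C8, with its hydrogen and ester group, is a stereocentre as drawn.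

The geometries come from B3LYP-D3(BJ)/def2-SVP; the barriers, electronic energies in the gas phase, count from the separated molecules. The barrier of this step: 2.7 kcal/mol at B3LYP-D3(BJ)/def2-SVP; 5.1 kcal/mol at ωB97M-V/def2-TZVP; the move, +2.4 kcal/mol. Eight of ten of the 102 steps of its class computed alike show a move between +2.2 kcal/mol and +3.2 kcal/mol, with a median of +2.7 kcal/mol: this step lies inside that span. Add the class's median to a barrier at B3LYP-D3(BJ)/def2-SVP: in eight of ten or more of these steps the sum lay within 0.5 kcal/mol of the barrier at ωB97M-V/def2-TZVP; on a next step of the class allow for as much. Tried on this step: 5.4 kcal/mol expected, 5.1 kcal/mol found at ωB97M-V/def2-TZVP: off by 0.3 kcal/mol, inside the allowance.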